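Start at the reactant end of the path, before any bond has started to change. The step as drawn: `C/[N:8]=[C:5](\C)[O:2][c:9]1ccc(OC(F)(F)F)cc1>>C[N:8]([C:5](C)=[O:2])[c:9]1ccc(OC(F)(F)F)cc1`. As drawn, from left to right, this step is a Chapman rearrangement.

Take the left-hand molecule, `C/[N:8]=[C:5](\C)[O:2][c:9]1ccc(OC(F)(F)F)cc1`: an aryl imidate, neutral, with no formal charges anywhere. Reading along the chain gives a methyl group on N8, then N8 double-bonded to C5, then C5 carrying another methyl group and O2, and finally O2 bonded to C9 of a six-membered benzene ring. The ring's other substituent, a trifluoromethoxy group, stands para to C9. The two ring carbons next to C9 bear hydrogen only.

Now the right-hand molecule, `C[C:5](=[O:2])[N:8](C)[c:9]1ccc(OC(F)(F)F)cc1`: an amide, also neutral. Here N8 bears three carbons: its methyl group, C5 and C9. C5 keeps its methyl group and is double-bonded to O2, and O2 has C5 as its only neighbour.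

Four bonds change between the two ends, so I go through them one at a time. C9-N8 forms. C9-O2 breaks. O2-C5 rises to a double bond. C5-N8 drops to a single bond. In plain words, the aryl group moves from O2 to N8 in the same step, with C9 as the carbon that changes partner, and the carbon-nitrogen double bond on the left gives way to the carbon-oxygen double bond on the right.

Worth writing down what each of these atoms carries, for later. N8 has a methyl group throughout. C5 has a methyl group throughout. O2 carries no substituent of its own, only its bonds to C5 and C9. C9 is a ring carbon, flanked by two ring carbons that bear hydrogen, with the trifluoromethoxy group para to it. Both methyl groups stay where they are, and so does the trifluoromethoxy group. The benzene ring keeps its six carbons from end to end.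

What remains to pin down is where the saddle point lies along the path, read on C9-N8 and C9-O2, and where this step stands among its like.

Energies are electronic, at B3LYP-D3(BJ)/def2-SVP in the gas phase, counted from the minimum at the reactant end of the path; how far a bond has come means the share made of its change in Wiberg bond order between the path's two ends. 39.7 kcal/mol up to the saddle point, -18.9 kcal/mol from end to end of the path. The saddle point in numbers: C9-N8 1.81 Å (bond order 0.53) and C9-O2 1.68 Å (bond order 0.59). 45%: so far, on the mean, the two forming and breaking bonds have come at the saddle point; over 111 steps of the class, computed alike, the median is 46%, and the middle eight tenths run from 45% to 47%: this step lies at the lower edge of that span, within a point of its end. These steps split at their median reaction energy, -18.7 kcal/mol: the more downhill half has its saddle points at a median of 46%, the other half at 46%: within a point of each other: in this class the two halves do not part; this step is of the more downhill half. Beside two other classes computed alike, from the most downhill on, each with its median reaction energy and the median of how far the bonds have come at its saddle points: a 1,3-dipolar cycloaddition of a nitrile sulfide to an alkyne, 357 steps: -75.0 kcal/mol, 18%; this step's class, 111 steps: -18.7 kcal/mol, 46%; a loss of dihydrogen from a cyclohexa-1,4-diene to an arene, 82 steps: -2.6 kcal/mol, 48%. Within one point of the median of this step's class: there lie eight of ten or more of its steps, and so much a next step of the class has to allow for.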